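`C[C:7](C)=[S+:6][O-:4].C[C:1]#[C:8]c1cc(F)cc(F)c1`

Notes on the ring-forming step, for later use. One molecule holds a three-atom chain: C7, S6, O4. C7 carries two methyl groups and is double-bonded to S6. S6 bears a formal plus charge, and O4, bonded to S6 alone, bears a formal minus charge. The other molecule holds a carbon-carbon triple bond, C1-C8. C1 carries a methyl group. C8 carries a benzene ring with two fluorines, each in a meta position relative to C8.

The reaction as drawn: `C[C:7](C)=[S+:6][O-:4].C[C:1]#[C:8]c1cc(F)cc(F)c1>>C[C:7]1(C)[S:6][O:4][C:8](c2cc(F)cc(F)c2)=[C:1]1C`

Now read across the arrow. C7 ends up bonded to C1, and O4 ends up bonded to C8. So the two ends of the chain meet the two ends of the triple bond: the oxygen goes to the carbon with the benzene ring, and the methyl-bearing C1 goes to the dimethyl carbon. Two bonds form, C7-C1 and O4-C8. Nothing breaks, no hydrogen moves, and every atom of both molecules stays in the product. C7-S6 drops to a single bond, and C1-C8 goes from triple to double. C7 now has four single bonds: two to methyl groups, one to S6, one to C1. S6 sits between C7 and O4, O4 sits between S6 and C8, and the formal charges are gone. The product ring has five members, in the order C7, S6, O4, C8, C1.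

C7-C1 and O4-C8 form in the same step, and at the saddle point the reacting atoms form a ring of five atoms. How high is that saddle point?

No structure was relaxed in a solvent: each number there rests on single points at the gas-phase geometries and is set against the gas phase; energies are electronic, at B3LYP-D3(BJ)/def2-SVP, the barrier counted from the complex of the two partners; 0.5 kcal/mol or less counts as about the same. The calculation gives a barrier of 24.2 kcal/mol in the gas phase. For acetonitrile, the conductor-like model raises the barrier by 1.6 kcal/mol; SMD raises it by 1.5 kcal/mol. For toluene, the conductor-like model raises the barrier by 0.8 kcal/mol; SMD raises it by 0.9 kcal/mol. In the conductor-like model the barrier comes out 0.8 kcal/mol higher in acetonitrile than in toluene. Both fluorines are bonded to the benzene ring, and C8 is the atom that links that ring to the reacting atoms. The charges are IAO charges. The labelled atoms are C7, S6 and O4 of the three-atom chain and C1 and C8 of the triple bond: at them C7-C1 and O4-C8 form, C7-S6 drops to a single bond, and C1-C8 becomes a double bond. The labelled atoms bear 0.37 e less charge, whatever its sign, at the transition state than at the reactant end of the path. Of every 100 steps computed alike whose labelled atoms bear over 0.10 e less charge, signs aside, at the transition state, acetonitrile in the conductor-like model lowers the barrier in 31, leaves it about the same in 35 and raises it in 34: this step is one of the 34 with the higher barrier; in SMD acetonitrile raises this step's barrier.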